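Let us start with the molecule on the board, `O=[S:3]1(=O)[CH2:7][C:9](Cl)=[CH:4][C@H:6]1c1ccccc1`. The ring has five atoms. We walk round it from sulfur: S3 carries two oxygens and is bonded to C7 and C6. C7 is a plain methylene. C6 carries one hydrogen and the phenyl group, and it is the stereocentre. C9 carries the chlorine and a double bond to C4, and C4 closes the ring by its bond to C6.

Now we read off what has to happen. Two bonds break, C7-S3 and C6-S3, and sulfur dioxide leaves. In the diene that remains, C7-C9 rises to a double bond, C4-C6 rises to a double bond, and C9-C4 drops to a single bond. Both paths share this list of changes. We find the fork at C4-C6, in the geometry of the alkene that carries the phenyl group. The E-alkene path is `O=[S:3]1(=O)[CH2:7][C:9](Cl)=[CH:4][C@H:6]1c1ccccc1>>O=[S:3]=O.Cl[C:9](=[CH2:7])/[CH:4]=[CH:6]/c1ccccc1`. The Z-alkene path is `O=[S:3]1(=O)[CH2:7][C:9](Cl)=[CH:4][C@H:6]1c1ccccc1>>O=[S:3]=O.Cl[C:9](=[CH2:7])/[CH:4]=[CH:6]\c1ccccc1`.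

What would one predict from the drawing alone? The forecaster reasoned that the two paths would differ only in the direction in which the phenyl group on C6 rotates. The forecaster pictured outward rotation as the route to the E-alkene and inward rotation as the route to the Z-alkene. Inward rotation would force the phenyl group toward the chlorine-bearing C9 and the departing sulfur dioxide, and it would twist the phenyl ring out of conjugation. Outward rotation would keep the phenyl group away from the ring interior, and it would let the phenyl ring stay in conjugation with the developing diene. The forecaster expected that the E-alkene path would have the lower barrier. It guessed a size for that gap as well.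

We fix the ground for every energy to come: the level is ωB97M-V/def2-TZVP//B3LYP-D3(BJ)/def2-SVP in the gas phase and the energies are given in electronic energy, unless something else is named; a barrier is counted from the reactant at its lowest located minimum. The blind forecast that the E-alkene path would have the lower barrier holds: the barrier in electronic energy above the reactant at its lowest located minimum at ωB97M-V/def2-TZVP//B3LYP-D3(BJ)/def2-SVP in the gas phase on the Z-alkene path, 34.5 kcal/mol, is higher than that on the E-alkene path, 29.2 kcal/mol. On the size of the separation, the blind forecast of 4.0 kcal/mol for the gap by which the E-alkene path would lie below the other, both barriers taken in electronic energy above the reactant at its lowest located minimum at ωB97M-V/def2-TZVP//B3LYP-D3(BJ)/def2-SVP in the gas phase, came out 1.3 kcal/mol too small, which counts as a hit. Side by side, the barrier in electronic energy above the reactant at its lowest located minimum at ωB97M-V/def2-TZVP//B3LYP-D3(BJ)/def2-SVP in the gas phase of the E-alkene path lies 5.3 kcal/mol below that of the Z-alkene path, and the E-alkene path is favoured over the Z-alkene path, of the paths computed.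

Let us go to the transition states themselves, where C7-S3 and C6-S3 both stretch in the same step. For the progress of the bonds, the bond orders are of Wiberg's kind, in the IAO basis, at B3LYP-D3(BJ)/def2-SVP. The E-alkene path reaches its transition state with 2.13 Å for C7-S3 and 2.47 Å for C6-S3 at the E-alkene transition state, and at the E-alkene transition state, C7-S3 is less advanced than C6-S3. The Z-alkene path comes to 2.18 Å for C7-S3 and 2.53 Å for C6-S3 at the Z-alkene transition state, and C6-S3 is further along than C7-S3 at the Z-alkene transition state. The transition state is central in both paths. Taking stock of the progress on each path, the two paths are about the same in the mean share of their change in bond order that the two breaking bonds have made and the synchronicity, all at the transition state.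

We spend our remaining attention on what differs. Bond by bond across the pair, C7-S3 at the E-alkene transition state, 2.13 Å, is shorter than that bond at the Z-alkene transition state, 2.18 Å, and C6-S3 at the Z-alkene transition state, 2.53 Å, is longer than that bond at the E-alkene transition state, 2.47 Å.

Past the transition states we have sulfur dioxide, `O=S=O`, and the diene on each path. The reaction energy in electronic energy between the separate, relaxed molecules of the two sides at ωB97M-V/def2-TZVP//B3LYP-D3(BJ)/def2-SVP in the gas phase on the E-alkene path, 12.7 kcal/mol, is lower than that on the Z-alkene path, 17.3 kcal/mol.

We also have the barriers from the geometry optimisation itself: the barrier in electronic energy above the reactant at its lowest located minimum at B3LYP-D3(BJ)/def2-SVP in the gas phase on the E-alkene path, 15.5 kcal/mol, is lower than that on the Z-alkene path, 19.0 kcal/mol.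

One question remains on the board. Does the C6-S3 distance at the transition state go along with the barrier in this pair?

In this pair the lower barrier in electronic energy above the reactant at its lowest located minimum at ωB97M-V/def2-TZVP//B3LYP-D3(BJ)/def2-SVP in the gas phase goes with the shorter C6-S3 distance at the transition state.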